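What could be seen before any number existed? Only the drawn structures, the list of bonds that change, and the question asked. What could not be seen was any energy, any length, any bond order. That boundary matters for what comes next.

The structures first. Partner A is `C=C[C:1]#[N+:9][O-:5]`, which bears C1, O5 and N9, and partner B is `CO[C:8]1=[CH:3]CCC1=O`, which bears C3 and C8. In partner A a vinyl group sits on C1, and C1 is joined through N9 to O5, which carries the formal negative charge. In partner B a ring of five carbons holds a ketone, and the ring double bond runs from C8 to C3. C8 bears the methoxy group and is bonded to the carbonyl carbon; C3 bears one hydrogen. The whole change reads `C=C[C:1]#[N+:9][O-:5].CO[C:8]1=[CH:3]CCC1=O>>C=C[C:1]1=[N:9][O:5][C@@H:3]2CCC(=O)[C@:8]12OC`. Two bonds form, C1-C8 and O5-C3, so a new ring is fused onto the carbocycle.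

From this much the forecaster reasoned toward four commitments. It reasoned that both new bonds would be made in a single passage with no intermediate. The forecaster thought that the barrier should depend on the conjugation given up by both partners and on the match of their frontier orbitals. The forecaster judged the vinyl group on C1 to dampen the reactivity of partner A somewhat. It expected the approach of C1 to the fully substituted C8 to be the harder one, and it expected the barrier to fall in the middle of the usual range for such additions. On the lengths, the forecaster argued that C1-C8 should be the longer of the two contacts, while O5 should get closer to C3. It thought that the greater reactivity of C1 would offset part of that difference. As to position, the forecaster pictured the new bonds as roughly midway in their making, and it concluded that the transition state would be central on the path.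

Now the calculation, one question at a time. What does the saddle point look like? The reacting atoms form a ring of five atoms there, and the structure carries a single imaginary frequency of 447i cm-1. How long is the carbon-carbon contact? The optimised geometry has C1-C8 measuring 2.16 Å at the transition state. The forecast of 2.32 Å for C1-C8 was 0.16 Å too long. And the contact from oxygen? Here the same geometry shows O5-C3 measuring 2.17 Å. On this distance, the forecast of 2.20 Å for O5-C3 was 0.03 Å too long, which counts as a hit.

What does the climb cost? An energy means nothing until its convention is fixed: barriers are counted from the complex of the two partners; unless something else is named they are given in electronic energy, in the gas phase, at ωB97M-V/def2-TZVP//B3LYP-D3(BJ)/def2-SVP. A decomposition comes from the separated molecules: the 26.0 kcal/mol of electronic energy to distort partner A, the 7.2 kcal/mol of electronic energy to distort partner B and the electronic interaction energy of -23.2 kcal/mol between them add up to the barrier of 10.0 kcal/mol in electronic energy above the separated molecules at B3LYP-D3(BJ)/def2-SVP in the gas phase. Between the two partners, the electronic distortion energy of partner B at B3LYP-D3(BJ)/def2-SVP in the gas phase, 7.2 kcal/mol, is smaller than that of partner A, 26.0 kcal/mol. The end of the path needs a number too, and the calculation finds a reaction energy in electronic energy between the minima at the two ends of the path at ωB97M-V/def2-TZVP//B3LYP-D3(BJ)/def2-SVP in the gas phase that comes to -32.1 kcal/mol. The quantity that was asked for is the climb from the complex, which comes out as a 23.1 kcal/mol barrier in electronic energy above the complex of the two partners at ωB97M-V/def2-TZVP//B3LYP-D3(BJ)/def2-SVP in the gas phase. Set against that figure, the blind forecast of 15.0 kcal/mol for the barrier in electronic energy above the complex of the two partners at ωB97M-V/def2-TZVP//B3LYP-D3(BJ)/def2-SVP in the gas phase was 8.1 kcal/mol too low.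

One question remains: how far have the bonds come at the saddle point? Lengths alone do not say; a bond-order measure is needed, and it has to be defined: by bond order is meant the Wiberg bond order in the IAO basis, by charge the IAO charge, at B3LYP-D3(BJ)/def2-SVP. For the carbon-carbon bond, C1-C8 has covered 32% of the way to its product bond order at the transition state. For the oxygen-carbon bond, O5-C3 has covered 32% of the way to its product bond order. The double bond of partner B is described by a bond order of 1.41 for C8-C3, and in partner A the computed values include a bond order of 2.01 for C1-N9 and a bond order of 1.36 for N9-O5. Regarding where on the path this places the saddle point, the blind forecast that the transition state would be central does not hold: the transition state is early.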